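Read off the structures as drawn which groups sit on the reacting atoms, and you have this reaction in front of you: `C=[CH:6][C:8](N)=O.N[NH:5]N>>C=[CH2:6].N[C:8](=O)[N:5](N)N`. The bonds that change in this step: a carbon-hydrogen bond forms, a carbon-nitrogen bond forms, a carbon-carbon bond breaks and a hydrogen-nitrogen bond breaks; the members of its class, steps that start from two molecules, drawn from a public data set and recomputed here, share this pattern. In the steps of one class the same bonds change and the same ones share an atom; the members have at most 10 non-hydrogen atoms.

What sits at the reacting atoms? On the left you have acrylamide, `C=[CH:6][C:8](N)=O`. C8 is its carbonyl carbon, bearing the doubly bonded oxygen and an amino group. Its neighbour C6 carries one hydrogen and a double bond to a terminal methylene group. The partner is triazane, `N[NH:5]N`, a chain of three nitrogen atoms. N5 is the middle one, with an amino group on each side and H5 as its one hydrogen.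

Which bonds change as you go from left to right? C8-C6 breaks, the single bond between the carbonyl carbon and its vinyl neighbour. N5-H5 breaks as well. H5-C6 forms, and N5-C8 forms. At the saddle point, H5, C6, C8 and N5 make up a ring of four atoms. What do you get? C6, now bearing the former H5, belongs to ethene, `C=C`. The other product is `N[C:8](=O)[N:5](N)N`, where the new bond links C8 to N5, and N5 bears two amino groups and no hydrogen.

Counted from the separated molecules: electronic energies, gas phase, geometries from B3LYP-D3(BJ)/def2-SVP throughout. The barrier of this step: 67.0 kcal/mol at B3LYP/def2-SVP; 60.8 kcal/mol at B3LYP-D3(BJ)/def2-SVP; the move, -6.2 kcal/mol. Eight of ten of the 90 steps of its class computed alike show a move between -7.7 kcal/mol and -4.5 kcal/mol, with a median of -6.2 kcal/mol: this step lies inside that span. The barrier at B3LYP-D3(BJ)/def2-SVP of a next step computed alike is estimated by its barrier at B3LYP/def2-SVP with the class's median added, give or take 1.7 kcal/mol: in the class itself that held for eight of ten or more of the steps. With nothing added this step's barriers at B3LYP/def2-SVP and at B3LYP-D3(BJ)/def2-SVP lie 6.2 kcal/mol apart; the class's median added gives a sum of 60.8 kcal/mol, 0.0 kcal/mol away: within the allowance. This step is one of the 90 steps counted.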